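Which bonds change, and between which atoms, in the step `C[C:9](Cl)=[C:4]=O.C1[CH:6]=[CH:7]1>>C[C@@:9]1(Cl)[C:4](=O)[C@@H:6]2C[C@H:7]12`? C9 of `C[C:9](Cl)=[C:4]=O` carries a methyl group and a chlorine atom, and its neighbour C4 carries the oxygen of the carbonyl group; C6 and C7 of `[CH:7]1=[CH:6]C1` each carry one hydrogen, and both are joined to one methylene carbon. The step drawn here, read from left to right, is a [2+2] cycloaddition of a ketene with an alkene to a cyclobutanone. The molecule `[CH:7]1=[CH:6]C1` is a three-membered ring with its double bond in the ring. On the product side the two molecules have become one, `C[C@@:9]1(Cl)[C:4](=O)[C@@H:6]2C[C@@H:7]21`, a four-membered ring that shares an edge with a three-membered ring. C9-C7 forms and C4-C6 forms; these are the two new bonds. C9-C4 drops to a single bond, and C6-C7 drops to a single bond. The drawing of the product gives C9, C6 and C7 each a defined configuration. A reaction energy here is the product side's energy less the reactant side's, taken between the separate, relaxed molecules of the two sides; the class is one in which two molecules become one; the geometries, the harmonic frequencies and the energies all come from one level, B3LYP-D3(BJ)/def2-SVP in the gas phase. This step's reaction energy is -63.6 kcal/mol in electronic energy and -58.9 kcal/mol with zero-point energy: a correction of +4.7 kcal/mol. The correction is a change in zero-point energy, the energy that every vibration keeps even at absolute zero: where two molecules join, part of their translation and rotation turns into new vibrations, which add to the product side's zero-point energy. For the 22,029 computed steps of whatever class in which two molecules become one, the largest with 28 non-hydrogen atoms, the median correction is +4.5 kcal/mol, four in five from +3.4 kcal/mol to +5.6 kcal/mol; for a similar step of a class not counted here: add 4.5 kcal/mol to its electronic reaction energy; margin 1.1 kcal/mol. That margin comes from the classes counted, most of them cycloadditions, and holds less often outside them. Counting this class alone, 85 steps give a median correction of +4.1 kcal/mol, four in five between +3.5 kcal/mol and +5.0 kcal/mol; this step's own correction lies inside that range. For a further step of the class: add 4.1 kcal/mol to its electronic reaction energy to obtain the one with zero-point energy; margin 0.9 kcal/mol, as far as that range reaches from the median; the two margins come from how far the corrections scatter; the error of the level itself is in neither. For this step the count of molecules alone leads to -59.1 kcal/mol, the calculation to -58.9 kcal/mol: a gap of 0.2 kcal/mol, inside the count's margin of 1.1 kcal/mol. By the class's median, -63.6 kcal/mol plus 4.1 kcal/mol, the estimate for this step is -59.5 kcal/mol: a gap of 0.6 kcal/mol to the computed -58.9 kcal/mol, inside the class's margin of 0.9 kcal/mol; on this step the rule by the count of molecules is the closer of the two.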